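In `CC(=O)/[CH:8]=[S+:6]/[O-:9].C[C:5]#[C:1]c1ccoc1>>CC(=O)[C@@H:8]1[S:6][O:9][C:5](C)=[C:1]1c1ccoc1` two bonds have to be made, C8-C1 and O9-C5, and none is drawn as breaking. C8-S6 drops to a single bond, and C1-C5, a triple bond on the left, stands as a double bond on the right. C8, S6, O9, C5 and C1 end up in a ring of five atoms, with the acetyl group on C8, the methyl group on C5 and the furan ring on C1.

The step drawn here, read from left to right, is a 1,3-dipolar cycloaddition of a sulfine (a thiocarbonyl oxide) to an alkyne. This sulfine has two forms, and this step starts from the one with the larger group on carbon across from the oxygen; its barrier and reaction energy count from that form alone.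

How high is the pass between these two ends? How much of that height belongs to the method? What does a surrounding medium do to it? And where does the step lead?

Height comes first. Unless something else is named, an energy here is an electronic energy at ωB97M-V/def2-TZVP on geometries from B3LYP-D3(BJ)/def2-SVP in the gas phase and a barrier is counted from the separated molecules. The saddle point of this step carries a 22.1 kcal/mol barrier in electronic energy above the separated molecules at ωB97M-V/def2-TZVP//B3LYP-D3(BJ)/def2-SVP in the gas phase.

Does that number stay put when the method is exchanged and the structures are kept? Level after level on the same structures (the saddle point and the minima on both sides, from B3LYP-D3(BJ)/def2-SVP), the barrier in electronic energy above the separated molecules in the gas phase reads 11.4 kcal/mol at B3LYP-D3(BJ)/def2-SVP, 21.8 kcal/mol at B3LYP/6-31G(d), 11.3 kcal/mol at B3LYP-D3(BJ)/6-31G(d), 11.4 kcal/mol at PBE0-D3(BJ)/def2-SVP and 22.1 kcal/mol at ωB97M-V/def2-TZVP.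

Next, three of these methods go beside the one that made the geometry. Set against B3LYP-D3(BJ)/def2-SVP, B3LYP/6-31G(d)//B3LYP-D3(BJ)/def2-SVP raises the barrier, counted from the separated molecules, by 10.4 kcal/mol; both barriers are in electronic energy in the gas phase. Then, set against B3LYP-D3(BJ)/def2-SVP, B3LYP-D3(BJ)/6-31G(d)//B3LYP-D3(BJ)/def2-SVP moves the barrier, counted from the separated molecules, by 0.1 kcal/mol: the two values count as about the same; both barriers are in electronic energy in the gas phase. Finally, set against B3LYP-D3(BJ)/def2-SVP, PBE0-D3(BJ)/def2-SVP//B3LYP-D3(BJ)/def2-SVP moves the barrier, counted from the separated molecules, by 0.0 kcal/mol: the two values count as about the same; both barriers are in electronic energy in the gas phase.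

One question on the barrier remains: what does a surrounding continuum do to it? For the first solvent, the barrier, counted from the separated molecules, rises by 3.7 kcal/mol on the way from the gas phase into a conductor-like polarizable continuum model of acetonitrile, at B3LYP-D3(BJ)/def2-SVP, in electronic energy, and the barrier, counted from the separated molecules, rises by 4.0 kcal/mol on the way from the gas phase into the SMD (solvation model based on density) continuum model of acetonitrile, at B3LYP-D3(BJ)/def2-SVP, in electronic energy. For the second solvent, the barrier, counted from the separated molecules, rises by 2.0 kcal/mol on the way from the gas phase into a conductor-like polarizable continuum model of toluene, at B3LYP-D3(BJ)/def2-SVP, in electronic energy, and the barrier, counted from the separated molecules, rises by 2.7 kcal/mol on the way from the gas phase into the SMD (solvation model based on density) continuum model of toluene, at B3LYP-D3(BJ)/def2-SVP, in electronic energy.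

Now the far end of the path: what does the step deliver once the new ring stands?

The path has a reaction energy of -52.9 kcal/mol in electronic energy between the minima at the two ends of the path at B3LYP-D3(BJ)/def2-SVP in the gas phase.

The same path has a reaction energy of -46.2 kcal/mol in electronic energy between the minima at the two ends of the path at ωB97M-V/def2-TZVP//B3LYP-D3(BJ)/def2-SVP in the gas phase.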